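`C[C:3]#[N+:5][CH-:2]/[CH:4]=[C:6](/C1OCCO1)[CH3:8]`

Which groups sit at the reacting atoms? C3, the nitrile carbon, carries a methyl group and is triple-bonded to N5. C8 is the carbon of a second methyl group, bound to C6. C6 also bears a five-membered ring with two oxygens, joined through the ring carbon between them. C2 and C4 carry one hydrogen each. N5 bears a formal positive charge and C2 a formal negative charge.

What is the reaction as drawn? It is `C[C:3]#[N+:5][CH-:2]/[CH:4]=[C:6](/C1OCCO1)[CH3:8]>>C/[CH:3]=[N:5]/[CH:2]=[CH:4]\[C:6](C1OCCO1)=[CH2:8]`

The step drawn here, read from left to right, is a [1,6] shift of hydrogen from a methyl group, cis to the dipole on the far carbon of the vinyl group, to the nitrile carbon of a C-vinyl nitrile ylide, giving a 2-azatriene.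

Which bonds change, and between which atoms? The bond H8-C8 breaks and the new bond H8-C3 forms. C8-C6 rises to a double bond, C6-C4 drops to a single bond, and C4-C2 rises to a double bond.

What is new in the product? It has no formal charges. C3 now bears the former H8 beside its methyl group, and a carbon-nitrogen double bond stands where the triple bond was. C8 is now a methylene end.

Geometries from B3LYP-D3(BJ)/def2-SVP; on them electronic energies in the gas phase, barriers from the reactant at its lowest located minimum. This step's barrier reads 15.4 kcal/mol at B3LYP/def2-SVP and 13.5 kcal/mol at B3LYP-D3(BJ)/def2-SVP, a move by -1.9 kcal/mol. For that change the class's median is -1.9 kcal/mol over 166 steps computed alike; eight of ten lie between -3.2 kcal/mol and -0.7 kcal/mol; this step lies inside that span. The barrier at B3LYP-D3(BJ)/def2-SVP of a next step computed alike is estimated by its barrier at B3LYP/def2-SVP with the class's median added, give or take 1.3 kcal/mol: in eight of ten cases or more a counted step stayed within the allowance. Taken as it is, this step's barrier at B3LYP/def2-SVP misses the one at B3LYP-D3(BJ)/def2-SVP by 1.9 kcal/mol; after the median is added the sum, 13.5 kcal/mol, stands 0.0 kcal/mol away, within the allowance. This step does not belong to the 166 steps counted.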